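Which bonds have to be made and broken in this reaction, `N#CC[N:5]=[N+:2]=[N-:7].CO[C:9]1=[CH:8]CCC1=O>>CO[C@:9]12C(=O)CC[C@H:8]1[N:7]=[N:2][N:5]2CC#N`? Read it with me. Two bonds form, N5-C9 and N7-C8. Nothing in the drawing comes apart entirely: C9-C8 drops to a single bond, and N5-N2 drops to a single bond. The step drawn here, read from left to right, is a 1,3-dipolar cycloaddition of an azide to an alkene.

Where do the ends sit? N5 carries the cyanomethyl group, and N7 is the terminal nitrogen of the chain. C9 carries the methoxy group and stands next to the ketone carbon in a five-membered ring, and C8 carries one hydrogen. N5 goes to the carbon with the methoxy group, N7 to the carbon with the hydrogen. At the saddle point the reacting atoms form a ring of five atoms.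

That saddle point and the minima on both sides were optimised at B3LYP-D3(BJ)/def2-SVP, and every other level you meet today is a single point on those geometries. What is open for you? How high is the barrier at each level, and how far does the number differ from one level to the next? What is the reaction energy at each of them? One convention before we start: what follows is electronic energy at B3LYP-D3(BJ)/def2-SVP in the gas phase, with each barrier counted from the separated molecules, wherever nothing else is named.

Take the shifts first. What happens when only the basis set is changed? In electronic energy in the gas phase, the change from B3LYP-D3(BJ)/def2-SVP to B3LYP-D3(BJ)/def2-TZVP//B3LYP-D3(BJ)/def2-SVP raises the barrier, counted from the separated molecules, by 5.1 kcal/mol. And with another functional and another basis set? In electronic energy in the gas phase, the change from B3LYP-D3(BJ)/def2-SVP to M06-2X/6-311+G(d,p)//B3LYP-D3(BJ)/def2-SVP raises the barrier, counted from the separated molecules, by 5.9 kcal/mol. What of the remaining two levels? In electronic energy in the gas phase, the change from B3LYP-D3(BJ)/def2-SVP to ωB97M-V/def2-TZVP//B3LYP-D3(BJ)/def2-SVP raises the barrier, counted from the separated molecules, by 7.3 kcal/mol. For the last level, in electronic energy in the gas phase, the change from B3LYP-D3(BJ)/def2-SVP to ωB97X-D/6-311+G(d,p)//B3LYP-D3(BJ)/def2-SVP raises the barrier, counted from the separated molecules, by 5.9 kcal/mol.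

Now the barriers themselves, in that same order of levels. Level after level on the same structures (the saddle point and the minima on both sides, from B3LYP-D3(BJ)/def2-SVP), the barrier in electronic energy above the separated molecules in the gas phase reads 10.2 kcal/mol at B3LYP-D3(BJ)/def2-SVP, 15.3 kcal/mol at B3LYP-D3(BJ)/def2-TZVP, 16.1 kcal/mol at M06-2X/6-311+G(d,p), 17.5 kcal/mol at ωB97M-V/def2-TZVP and 16.1 kcal/mol at ωB97X-D/6-311+G(d,p).

And how do the two sides of the reaction stand? The calculation opens with a -26.4 kcal/mol reaction energy in electronic energy between the separate, relaxed molecules of the two sides at B3LYP-D3(BJ)/def2-SVP in the gas phase. Then comes a -18.1 kcal/mol reaction energy in electronic energy between the separate, relaxed molecules of the two sides at B3LYP-D3(BJ)/def2-TZVP//B3LYP-D3(BJ)/def2-SVP in the gas phase. Next stands a -30.2 kcal/mol reaction energy in electronic energy between the separate, relaxed molecules of the two sides at M06-2X/6-311+G(d,p)//B3LYP-D3(BJ)/def2-SVP in the gas phase. After that you read a -29.2 kcal/mol reaction energy in electronic energy between the separate, relaxed molecules of the two sides at ωB97M-V/def2-TZVP//B3LYP-D3(BJ)/def2-SVP in the gas phase. The last entry is a -29.6 kcal/mol reaction energy in electronic energy between the separate, relaxed molecules of the two sides at ωB97X-D/6-311+G(d,p)//B3LYP-D3(BJ)/def2-SVP in the gas phase.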